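Two bonds have to be made in `COC/[CH:6]=[CH:8]/[CH:7]=[CH2:9].FC(F)C[CH:4]=[O:3]>>COC[C@H:6]1[CH:8]=[CH:7][CH2:9][O:3][C@H:4]1CC(F)F`: C6-C4 and C9-O3. Nothing is drawn as cut outright; C4-O3, C6-C8 and C7-C9 each drop to a single bond, while C8-C7 rises to a double bond.

The step drawn here, read from left to right, is a hetero-Diels-Alder reaction of a diene with a heterodienophile.

What do the structures bring to this? The four carbons C6, C8, C7 and C9 belong to the diene, and a methoxymethyl group stands on C6. The aldehyde carbon C4 carries a difluoroethyl group, and its oxygen O3 ends up bonded to C9. The product as drawn holds a ring of six atoms, C6, C8, C7, C9, O3 and C4, with one carbon-carbon double bond in it, between C8 and C7.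

Where does the calculation stand on this step? It locates a saddle point, endo in shape, with the reacting atoms in a ring of six atoms. That saddle point and the minima on both sides were optimised at B3LYP-D3(BJ)/def2-SVP; every other level here is a single point on those structures. Unless something else is named, an energy here is an electronic energy at B3LYP-D3(BJ)/def2-SVP in the gas phase and a barrier is counted from the separated molecules.

How high is this one saddle point at each level, and what does each level make of the whole step?

What does going to B3LYP/6-31G(d) do to the barrier? From B3LYP-D3(BJ)/def2-SVP to B3LYP/6-31G(d)//B3LYP-D3(BJ)/def2-SVP the barrier, counted from the separated molecules, rises by 8.2 kcal/mol; both barriers are in electronic energy in the gas phase.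

What of ωB97X-D/def2-SVP, with the basis set of the geometry's own level? From B3LYP-D3(BJ)/def2-SVP to ωB97X-D/def2-SVP//B3LYP-D3(BJ)/def2-SVP the barrier, counted from the separated molecules, rises by 3.1 kcal/mol; both barriers are in electronic energy in the gas phase.

And ωB97X-D/def2-TZVP, the same functional with another basis set? From B3LYP-D3(BJ)/def2-SVP to ωB97X-D/def2-TZVP//B3LYP-D3(BJ)/def2-SVP the barrier, counted from the separated molecules, rises by 7.1 kcal/mol; both barriers are in electronic energy in the gas phase.

With the shifts settled, what are the barriers themselves, level by level? One set of structures, the saddle point and the minima on both sides as optimised at B3LYP-D3(BJ)/def2-SVP, gives a barrier in electronic energy above the separated molecules in the gas phase of 17.0 kcal/mol at B3LYP-D3(BJ)/def2-SVP, 25.2 kcal/mol at B3LYP/6-31G(d), 20.1 kcal/mol at ωB97X-D/def2-SVP and 24.1 kcal/mol at ωB97X-D/def2-TZVP.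

Last comes the energy of the whole step, on the same structures. The calculation assigns the step a reaction energy of -27.0 kcal/mol at B3LYP-D3(BJ)/def2-SVP in the gas phase, in electronic energy, between the separate, relaxed molecules of the two sides. Next stands a reaction energy of -17.9 kcal/mol at B3LYP/6-31G(d)//B3LYP-D3(BJ)/def2-SVP in the gas phase, in electronic energy, between the separate, relaxed molecules of the two sides. Then come a reaction energy of -32.9 kcal/mol at ωB97X-D/def2-SVP//B3LYP-D3(BJ)/def2-SVP in the gas phase, in electronic energy, between the separate, relaxed molecules of the two sides and a reaction energy of -25.5 kcal/mol at ωB97X-D/def2-TZVP//B3LYP-D3(BJ)/def2-SVP in the gas phase, in electronic energy, between the separate, relaxed molecules of the two sides.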